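The question is which bonds change in `c1cc([C:5]#[C:3][CH2:6][O:8][CH:1]=[CH2:2])co1>>c1cc([C:5]([CH2:2][CH:1]=[O:8])=[C:3]=[CH2:6])co1`, and how high the barrier of this step is. C2-C5 has to be made and O8-C6 has to be broken. As drawn, from left to right, this step is a propargyl Claisen-type [3,3]-sigmatropic rearrangement to an allene.

The reactant is an ether. Its oxygen, O8, carries a vinyl group on one side, with C1 doubly bonded to C2. On the other side it carries a propargyl chain, with C6 bearing two hydrogens and joined to C3, which is triply bonded to C5. C5 carries a furan ring of five ring atoms, one of them oxygen, and the link runs through a ring carbon that has no bond to that ring oxygen. C2 is a methylene end with two hydrogens, and C1 bears one hydrogen. The six atoms C2, C1, O8, C6, C3 and C5 lie in one open chain with C2 and C5 as its ends. C2-C5 joins these two ends, and O8-C6 is cut in the middle of the chain. At the saddle point the reacting atoms form a ring of six atoms. Four further bonds change order in the same step. C1-O8 rises to a double bond, and C6-C3 rises to a double bond. C2-C1 drops to a single bond, and C3-C5 drops from a triple to a double bond. The product has two new groups: an aldehyde at C1, tied through the methylene C2 to C5, and an allene with C3 doubly bonded to both C5 and C6. C5 keeps the furan ring.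

Both barriers are electronic energies in the gas phase, counted from the reactant at its lowest located minimum, on geometries from B3LYP-D3(BJ)/def2-SVP. Between M06-2X/def2-TZVP and ωB97M-V/def2-TZVP this step's barrier moves by -1.3 kcal/mol: from 35.2 kcal/mol to 33.9 kcal/mol. Over 112 steps of the class, computed alike, that change has a median of -1.2 kcal/mol; its middle eight tenths run from -1.8 kcal/mol to -0.9 kcal/mol: this step lies inside that span. Add the class's median to a barrier at M06-2X/def2-TZVP: in eight of ten or more of these steps the sum lay within 0.6 kcal/mol of the barrier at ωB97M-V/def2-TZVP; on a next step of the class allow for as much. For this step the sum is 34.0 kcal/mol and the barrier at ωB97M-V/def2-TZVP 33.9 kcal/mol: 0.1 kcal/mol apart, within the allowance.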